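On the left of `COC(=O)[C:6](S(C)(=O)=O)=[N+:4]=[N-:3].N#CC[C:1]#[CH:9]>>COC(=O)[C@@:6]1(S(C)(=O)=O)[N:4]=[N:3][C:1](CC#N)=[CH:9]1`, C6 carries two groups, a methyl ester and a methylsulfonyl group, and it is bonded to N4, which is bonded to the end nitrogen N3. In the other partner, C1 carries a cyanomethyl group and C9 carries only a hydrogen, with C1 and C9 joined by a triple bond. As drawn, from left to right, this step is a 1,3-dipolar cycloaddition of a diazo compound to an alkyne.

Two bonds form, C6-C9 and N3-C1. C6-N4 drops to a single bond and C9-C1 drops to a double bond. The product has a five-membered ring made of C6, N4, N3, C1 and C9. The ester and the methylsulfonyl group both stay on C6, the cyanomethyl group stays on C1, and the hydrogen stays on C9.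

The saddle point of this step and the minima on both sides were optimised at B3LYP-D3(BJ)/def2-SVP, and every other level here is a single point on those geometries. At that saddle point the reacting atoms form a ring of five atoms, with the ester carbonyl group s-trans to the reacting C6-N4 double bond. A chemist planning around this step has two open questions. How high is the barrier, and how much does that number depend on the level chosen? And how much energy separates the two sides of the drawn reaction at each level? Unless something else is named, an energy here is an electronic energy at B3LYP-D3(BJ)/def2-SVP in the gas phase, and a barrier is counted from the separated molecules.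

Take the single points in turn. To begin with, going from B3LYP-D3(BJ)/def2-SVP to M06-2X/def2-TZVP//B3LYP-D3(BJ)/def2-SVP, in electronic energy in the gas phase, raises the barrier, counted from the separated molecules, by 8.0 kcal/mol. Next in line, going from B3LYP-D3(BJ)/def2-SVP to PBE0-D3(BJ)/def2-TZVP//B3LYP-D3(BJ)/def2-SVP, in electronic energy in the gas phase, raises the barrier, counted from the separated molecules, by 3.2 kcal/mol. The last two levels share one functional and differ in basis set. With the first of them, going from B3LYP-D3(BJ)/def2-SVP to ωB97X-D/6-311+G(d,p)//B3LYP-D3(BJ)/def2-SVP, in electronic energy in the gas phase, raises the barrier, counted from the separated molecules, by 5.6 kcal/mol. With the second, going from B3LYP-D3(BJ)/def2-SVP to ωB97X-D/def2-TZVP//B3LYP-D3(BJ)/def2-SVP, in electronic energy in the gas phase, raises the barrier, counted from the separated molecules, by 8.4 kcal/mol.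

For the heights themselves, keeping the structures of the saddle point and of the minima on both sides as B3LYP-D3(BJ)/def2-SVP gave them, the barrier in electronic energy above the separated molecules in the gas phase is 14.3 kcal/mol at B3LYP-D3(BJ)/def2-SVP, 22.3 kcal/mol at M06-2X/def2-TZVP, 17.5 kcal/mol at PBE0-D3(BJ)/def2-TZVP, 19.9 kcal/mol at ωB97X-D/6-311+G(d,p) and 22.7 kcal/mol at ωB97X-D/def2-TZVP.

Now the energy between the two sides of the drawn reaction. The calculation gives a reaction energy of -53.6 kcal/mol in electronic energy between the separate, relaxed molecules of the two sides at B3LYP-D3(BJ)/def2-SVP in the gas phase. Next stands a reaction energy of -45.4 kcal/mol in electronic energy between the separate, relaxed molecules of the two sides at M06-2X/def2-TZVP//B3LYP-D3(BJ)/def2-SVP in the gas phase, and beside it a reaction energy of -53.6 kcal/mol in electronic energy between the separate, relaxed molecules of the two sides at PBE0-D3(BJ)/def2-TZVP//B3LYP-D3(BJ)/def2-SVP in the gas phase. The remaining pair of single points gives a reaction energy of -52.3 kcal/mol in electronic energy between the separate, relaxed molecules of the two sides at ωB97X-D/6-311+G(d,p)//B3LYP-D3(BJ)/def2-SVP in the gas phase and a reaction energy of -48.2 kcal/mol in electronic energy between the separate, relaxed molecules of the two sides at ωB97X-D/def2-TZVP//B3LYP-D3(BJ)/def2-SVP in the gas phase.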